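We begin with what the forecaster had in front of it: the structures, the bonds that change, the level, the medium and the question. Of the calculation it saw no number. We put the same thing on the board: `c1([C@@H](N2CCCCC2)c2ccc(cc2)F)ccc2c(c1O)[n:6]ccn2.[Br:2][CH2:5]C=C>>c1cc([C@H](N2CCCCC2)c2ccc3ncc[n+:6](c3c2O)[CH2:5]C=C)ccc1F.[Br-:2]`.

As drawn, the step is a substitution of halide by the ring nitrogen of a pyridine-type heteroarene.

Let us read the drawing. N6 is a ring nitrogen of the substrate, and C5 is the methylene carbon of the allyl bromide, bonded to Br2. N6-C5 forms and C5-Br2 breaks. On the left stand two neutral molecules; on the right stand a cation, charged at N6, and bromide. The hydroxyl group and the side chain, with its fluorophenyl group and six-membered nitrogen ring, stay as drawn on both sides.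

The forecaster pictured N6 attacking C5 from the back with bromide leaving. It reasoned that nothing around the two partners would support the new charge separation, and it expected a cost for that in the barrier. The forecaster expected the allyl group to help somewhat, because its neighbouring double bond should support the carbon at C5. The forecaster argued that the second ring nitrogen would make N6 a weak base. It thought the neighbouring hydroxyl group would tie up the lone pair of N6 in the reactants, and it expected that contact to be partly given up at the saddle point. It expected some relief from the large ring framework, which should spread the positive charge. From these effects the forecaster inferred a figure for the barrier. The forecaster pictured a late transition state for a weak nucleophile. It expected C5-Br2 to be stretched well beyond its normal length, and it expected N6-C5 to remain unfinished.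

Now we turn to the calculation.

The neural network potential OrbMol v2 provided the structures and energies. Values are gas-phase electronic energy, measured from the complex of both partners, except where stated.

How high is the climb? The calculation finds a 34.7 kcal/mol barrier. The blind forecast of 25.0 kcal/mol for the barrier ended up 9.7 kcal/mol too low. The path began from one starting conformer.

Next we set the pictures side by side. Charges and Wiberg bond orders stem from GFN2-xTB. The reactant side shows C5-Br2 of length 1.97 Å at the reactant end, and the product side shows N6-C5 at 1.51 Å at the product end. The saddle point carries an N6-C5 bond order of 0.35 at the saddle point and a C5-Br2 bond order of 0.39. As for the two partners in that picture, the substrate has given up charge at the transition state, and the allyl bromide has taken up charge at the transition state.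

We stay with the saddle point for its distances. The computed structure shows N6-C5 measuring 2.00 Å at the saddle. The forecast of 2.02 Å for N6-C5 turned out 0.02 Å too long. The same picture has C5-Br2 of length 2.63 Å at the transition state. The forecast of 2.48 Å for C5-Br2 ended up 0.15 Å too short. The potential was trained to match ωB97M-V/def2-TZVPD.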